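`C/[N+:2]([CH2-:1])=[CH:7]/[C:4](C)=[O:5].Cl[C:3]#[CH:10]>>C[N:2]1[CH2:1][C:3](Cl)=[CH:10][C@H:7]1[C:4](C)=[O:5]`

`CC(C)/[CH:7]=[N+:2](/C)[CH2-:1].Cl[C:3]#[CH:10]>>CC(C)[C@H:7]1[N:2](C)[CH2:1][C:3](Cl)=[CH:10]1`

One class holds both reactions shown: taken from left to right as drawn, either one is a 1,3-dipolar cycloaddition of an azomethine ylide to an alkyne.

Same in both: the left-hand side holds one alkyne, with chlorine on C3 and hydrogen on C10, plus an azomethine ylide built on C1, N2 and C7, with a negative methylene end at C1, a positive N2 carrying a methyl, and a double bond from N2 to C7. The acetyl member and the isopropyl member each have a single molecule on the right-hand side: a five-membered ring of N2, C1, C3, C10 and C7, with no formal charges. New on the right in both: C7-C10 forms and C1-C3 forms, so the two molecules are joined at both ends of the alkyne. No bond is drawn as gone outright. C10-C3 goes from triple to double, and C7-N2 drops to a single bond. The one changed group is the substituent on C7. In the acetyl member it is an acetyl group, with C4 bonded to C7 and O5 double-bonded to C4; in the isopropyl member it is an isopropyl group, joined through its branching carbon. On both sides of each reaction that group sits directly on C7, an atom whose bonds change.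

Neither kind of energy has structures of its own: structures and harmonic frequencies are those of B3LYP-D3(BJ)/def2-SVP; reaction energies are ranked with their signs, the more negative being the lower, and not ranked at 1.0 kcal/mol or less apart; what is compared throughout is the reaction energy at B3LYP-D3(BJ)/def2-SVP in the gas phase; one definition serves both members: right-hand side less left-hand side, taken between the separate, relaxed molecules of the two sides; in the free energies the temperature is 298.15 K and each molecule is an ideal gas at 1 atm; both reactions join two molecules into one; the entropy lost with the free motion of two molecules enters only the free energy, with a plus sign.

In electronic energy, -75.4 kcal/mol is computed as the reaction energy of the acetyl member, -94.0 kcal/mol as that of the isopropyl member; the difference comes to 18.6 kcal/mol, and the lower value belongs to the isopropyl member.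

In free energy the reaction energy of the acetyl member is -60.1 kcal/mol and that of the isopropyl member -76.9 kcal/mol; the two differ by 16.8 kcal/mol, with the isopropyl member the lower.

The isopropyl member's reaction energy less the acetyl member's equals the energy of an exchange on paper, in which the isopropyl member's reaction runs forwards and the acetyl member's backwards.

The acetyl member's reaction energy shifts by +15.3 kcal/mol between electronic energy and free energy; the isopropyl member's shifts by +17.1 kcal/mol; the difference between the two changes by 1.8 kcal/mol, from -18.6 kcal/mol to -16.8 kcal/mol.

The count for this class covers 545 pairs built from 374 reactions: signs aside, the median is 17.7 kcal/mol for a reaction energy's shift and 0.7 kcal/mol for a difference's change, and 1.6 kcal/mol bounds the change in eight pairs out of ten; a lower member is named in electronic energy in 468 pairs; in free energy that member stays lower in 429, gives way in none, and the call is too close in 39; this pair is part of that count.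

For a pair of the class that was not counted, the difference in free energy can be put equal to the one in electronic energy, a rule that is off by 1.6 kcal/mol or less eight times out of ten; the lower member stays the lower in 429 of 468 pairs that can be ranked; for a single reaction energy the median shift is 17.7 kcal/mol, two times the difference's 0.7 kcal/mol or more; what is measured is the change of the kind of energy, not the error of the harmonic treatment.

Carried over unchanged, this pair's difference would be off by 1.8 kcal/mol, outside the 1.6 kcal/mol allowed; the isopropyl member stays the lower member, in electronic energy and in free energy.

How often such an estimate holds was counted on some computed cases of the class; for further cases it may hold less often.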